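How much of the new ring bond is already there when this molecule reaches its transition state? You start from the step as drawn: `C[C:7](=[CH2:2])[CH-:4][N+:1]#[C:3]C(F)F>>C[C:7]1=[CH:4][N:1]=[C:3](C(F)F)[CH2:2]1`. The step drawn here, read from left to right, is a 1,5-electrocyclisation of a C-vinyl nitrile ylide.

Read the left side with me. C7 carries a methyl group, is double-bonded to the methylene end C2, and is joined to C4, the carbon with the formal negative charge. C4 is bonded to N1, the atom with the formal positive charge. N1 is triple-bonded to C3, which bears the difluoromethyl group. What must change? C3-C2 forms. C7-C2 drops to a single bond, N1-C3 drops to a double bond, and C4-C7 rises to a double bond. The product is a five-membered ring.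

So you have three questions. How long is the new bond at the saddle point? How far have its neighbours moved? Do its two carbon ends change their charge?

One note on terms: the charges are IAO charges and the bond orders are of Wiberg's kind, in the IAO basis, at B3LYP-D3(BJ)/def2-SVP. The calculation locates a saddle point with a single imaginary frequency of 363i cm-1, and its structure has C3-C2 at 2.45 Å at the transition state. Compare the finished ring, with C3-C2 at 1.50 Å at the product end of the path. How far along is the bond, then? C3-C2 has made 23% of its change in bond order at the transition state, and the structure shows C3-C2 with a bond order of 0.29. Its neighbours appear as C4-C7 with a bond order of 1.26, C7-C2 with a bond order of 1.59 and C4-N1 with a bond order of 1.45. This is an early transition state, and the path runs in one stage.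

Now the charges at the two ends. The calculation places -0.08 e on C3 at the reactant end of the path and -0.01 e on C3 at the transition state. At the methylene end it places -0.30 e on C2 at the reactant end of the path and -0.31 e on C2 at the transition state.

How high is the climb? For the energies, here the level is ωB97M-V/def2-TZVP//B3LYP-D3(BJ)/def2-SVP in the gas phase, energies are told in enthalpy and a barrier is measured from the reactant at its lowest located minimum, save where something else is named. The step costs a barrier of 11.1 kcal/mol at ωB97M-V/def2-TZVP//B3LYP-D3(BJ)/def2-SVP in the gas phase, in enthalpy, above the reactant at its lowest located minimum. And where does it end? The calculation closes the ring with a reaction energy of -49.9 kcal/mol at ωB97M-V/def2-TZVP//B3LYP-D3(BJ)/def2-SVP in the gas phase, in enthalpy, between the reactant and the product, each at its lowest located minimum.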